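Which bonds have to be made and broken in `CC(=O)c1ccc([C@H:8]2[CH2:9][C:4](=O)[O:7]2)cc1>>CC(=O)c1ccc([CH:8]=[CH2:9])cc1.O=[C:4]=[O:7]`?

C9-C4 and C8-O7 are the two bonds that break. The step drawn here, read from left to right, is a loss of carbon dioxide from a beta-lactone ([2+2] cycloreversion to an alkene). No pair of atoms that stands apart on the left is joined on the right: the bonds new on the product side are second bonds between atoms already linked. C9-C8 rises to a double bond, and O7-C4 rises to a double bond.

On the left stands one molecule, a benzene ring with two groups para to each other: an acetyl group and the lactone ring. That lactone ring has four members, three carbons and one oxygen. Within it, C8 is bonded to C9 and O7, and C4 is bonded to C9 and O7. C8 is a stereocentre as drawn, carrying the benzene ring and one hydrogen. C9 is a methylene carbon with two hydrogens, and C4 carries a carbonyl oxygen outside the ring.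

On the right stand two molecules. One is para-acetylstyrene, whose vinyl group is made of C8, with its one hydrogen and the benzene ring, and C9, a methylene end. The other is carbon dioxide, with C4 doubly bonded to O7 and to the carbonyl oxygen.

By reaction energy is meant the difference between the separate, relaxed molecules of the two sides; electronic energies in the gas phase are used throughout; the geometries come from B3LYP-D3(BJ)/def2-SVP and stay the same at both levels. This step's reaction energy reads -11.8 kcal/mol at B3LYP-D3(BJ)/def2-SVP and -9.9 kcal/mol at ωB97M-V/def2-TZVP, a shift of +1.9 kcal/mol. Within the class, over 172 counted steps, shifts run from +0.3 kcal/mol to +1.7 kcal/mol in eight cases of ten, with a median of +1.2 kcal/mol; among those counted, this step lies over that span. For a further step of this class, its reaction energy at B3LYP-D3(BJ)/def2-SVP plus 1.2 kcal/mol stands for the one at ωB97M-V/def2-TZVP, usually to within 0.9 kcal/mol, as far as that span reaches from the median; that margin is on the change of level alone. Applied to this step, the rule turns -11.8 kcal/mol into -10.6 kcal/mol (plus 1.2 kcal/mol), against -9.9 kcal/mol at ωB97M-V/def2-TZVP, 0.7 kcal/mol away, inside the margin; since the margin is the span's longer side, a step beyond the end nearer the median can still lie inside it.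

How often such an estimate holds was counted on some computed cases of the class; for further cases it may hold less often.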